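`O=[N+]([O-])c1cccc([C@H:2]2[CH:8]=[CH:1][CH:9]=[CH:4]2)c1`

Two bonds carry this step: H2-C2 breaks and H2-C4 forms. In `O=[N+]([O-])c1cccc([C@H:2]2[CH:8]=[CH:1][CH:9]=[CH:4]2)c1` the hydrogen H2 stands on C2, the ring carbon that also bears the nitrophenyl group. In `O=[N+]([O-])c1cccc([C:2]2=[CH:8][CH:1]=[CH:9][CH2:4]2)c1` it stands on C4, the ring neighbour of C2.

What becomes of the rest of the five-membered ring? Read from the drawn structures, C2-C8 rises to a double bond and C8-C1 drops to a single bond. Likewise C1-C9 rises to a double bond and C9-C4 drops to a single bond. The nitrophenyl group keeps its place on C2, and none of its own bonds is redrawn.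

Where do the structures come from? The saddle point and the minima on both sides of it were optimised at B3LYP-D3(BJ)/def2-SVP in the gas phase. Every other level is a single point on those structures. For all that comes next, energies are given in electronic energy at B3LYP-D3(BJ)/def2-SVP in the gas phase, unless something else is named, and a barrier is counted from the reactant at its lowest located minimum.

How does the barrier of this hydrogen shift differ when the energy is taken at another level? Take the second basis set with the same functional to begin with: in electronic energy in the gas phase, the change from B3LYP-D3(BJ)/def2-SVP to B3LYP-D3(BJ)/def2-TZVP//B3LYP-D3(BJ)/def2-SVP raises the barrier, counted from the reactant at its lowest located minimum, by 1.3 kcal/mol.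

And what does the third level do to the same saddle point? Here in electronic energy in the gas phase, the change from B3LYP-D3(BJ)/def2-SVP to ωB97X-D/6-311+G(d,p)//B3LYP-D3(BJ)/def2-SVP raises the barrier, counted from the reactant at its lowest located minimum, by 1.9 kcal/mol.

How high, then, is the barrier itself at each of the three levels? In the same order of levels, keeping the structures of the saddle point and of the minima on both sides as B3LYP-D3(BJ)/def2-SVP gave them, the barrier in electronic energy above the reactant at its lowest located minimum in the gas phase is 23.3 kcal/mol at B3LYP-D3(BJ)/def2-SVP, 24.7 kcal/mol at B3LYP-D3(BJ)/def2-TZVP and 25.2 kcal/mol at ωB97X-D/6-311+G(d,p).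

What is the energy of the product side against the reactant side? At the geometry's own level the calculation finds a reaction energy of -7.6 kcal/mol in electronic energy between the separate, relaxed molecules of the two sides at B3LYP-D3(BJ)/def2-SVP in the gas phase. With the second basis set comes a reaction energy of -6.9 kcal/mol in electronic energy between the separate, relaxed molecules of the two sides at B3LYP-D3(BJ)/def2-TZVP//B3LYP-D3(BJ)/def2-SVP in the gas phase. The third level yields a reaction energy of -5.2 kcal/mol in electronic energy between the separate, relaxed molecules of the two sides at ωB97X-D/6-311+G(d,p)//B3LYP-D3(BJ)/def2-SVP in the gas phase.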